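Notes to self, starting with the groups at the reacting atoms in `COC(=O)C[N+:4](=[CH2:6])[O-:1].N#CC[CH:5]=[CH2:8]>>COC(=O)C[N:4]1[CH2:6][C@@H:5](CC#N)[CH2:8][O:1]1`: N4 carries a methylene arm that ends in a methyl ester, C5 carries a cyanomethyl group, and C6 and C8 are bare methylene ends. As drawn, from left to right, this step is a 1,3-dipolar cycloaddition of a nitrone to an alkene.

On the left, `[CH2:6]=[N+:4]([O-:1])CC(=O)OC` is the nitrone: N4 has the formal plus charge and is double-bonded to C6 and single-bonded to O1, and O1 has the formal minus charge. Its partner `[CH2:8]=[CH:5]CC#N` is a terminal alkene, with C5 as the inner alkene carbon holding one hydrogen and C8 as the terminal carbon holding two. On the right, `COC(=O)C[N:4]1[CH2:6][C@@H:5](CC#N)[CH2:8][O:1]1` is a neutral, saturated ring of five atoms in which N4 and O1 are neighbours, and C5 is drawn with a defined configuration.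

Two bonds form. C6-C5 joins the methylene carbon of the nitrone to the inner alkene carbon, and O1-C8 joins the oxygen to the terminal alkene carbon. No bond is gone outright. C6-N4 drops to a single bond, and C5-C8 drops to a single bond. The formal charges on N4 and O1 are gone on the product side.

By reaction energy is meant the difference between the separate, relaxed molecules of the two sides; only the level of the energy changes: the geometries are those of B3LYP-D3(BJ)/def2-SVP; electronic energies in the gas phase are used throughout. This step's reaction energy is -36.0 kcal/mol at M06-2X/def2-TZVP and -36.6 kcal/mol at ωB97M-V/def2-TZVP, a shift of -0.6 kcal/mol. For this class (482 counted steps), shifts run from -2.5 kcal/mol to -0.8 kcal/mol in eight cases of ten, with a median of -1.6 kcal/mol; this step, one of those counted, lies over that span. On a further step of the class, take 1.6 kcal/mol off its reaction energy at M06-2X/def2-TZVP to estimate the one at ωB97M-V/def2-TZVP; the margin is 0.9 kcal/mol, that span's farthest reach from its median; it is the shift's spread that the margin measures: how near either level comes to the true value is another matter. This step by the rule: -36.0 kcal/mol less 1.6 kcal/mol comes to -37.6 kcal/mol; at ωB97M-V/def2-TZVP the calculation gives -36.6 kcal/mol; the difference, 1.0 kcal/mol, is outside the margin.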